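Reading off the drawing first: `Cn1cc[n:3]c1.Cc1ccc([CH2:1][Br:9])cc1>>Cc1ccc([CH2:1][n+:3]2ccn(C)c2)cc1.[Br-:9]`. N3 is the imidazole ring nitrogen with no group on it; its neighbours are two ring carbons, and one of those carbons also joins the other ring nitrogen, which carries the methyl group. The imidazole ring has five atoms, two of them nitrogen. C1 is a methylene carbon bonded to Br9 and to a benzene ring, and that ring has a methyl group para to C1. On the right side of the drawing N3 carries the formal positive charge and is bonded to C1, while Br9 stands alone as bromide. So N3-C1 forms and C1-Br9 breaks, one of each.

As drawn, from left to right, this step is a Menshutkin-type alkylation of an azine or azole at nitrogen by an alkyl halide.

From the structures one would expect one concerted motion through a single transition state, with N3 coming in opposite Br9. The forecaster reasoned that charges had to be created from neutral partners. It reasoned that the carbon-nitrogen bond should be substantially formed before the carbon-bromine bond had stretched enough to release the anion. So the forecaster expected N3-C1 to change before C1-Br9. It concluded that the transition state would be central. The forecaster guessed the barrier from a neutral nucleophile meeting a benzylic bromide in a polar medium.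

Now the path. Unless the sentence names something else, read every energy as electronic energy at B3LYP-D3(BJ)/ma-def2-SVP (with p functions on hydrogen) in a conductor-like polarizable continuum model of acetonitrile and every barrier as measured from the complex of the two partners; the geometries were optimised in that medium too. Bond orders are Wiberg bond orders in the IAO basis. Keep an eye on N3-C1 and C1-Br9 here: 25% of the way along the stretch of the path in which the bonds change, the electronic energy at B3LYP-D3(BJ)/ma-def2-SVP (with p functions on hydrogen) in a conductor-like polarizable continuum model of acetonitrile lies 10.9 kcal/mol above the complex of the two partners; N3-C1 measures 2.52 Å (bond order 0.11), C1-Br9 measures 2.38 Å (0.61).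

Where does the transition state lie? 40% of the stretch of the path in which the bonds change lies before the transition state. The blind forecast that the transition state would be central does not hold: judged by how far the bond changes have come at the transition state, 38% on average (under 40% early, over 60% late), the transition state is early; the per cent of the stretch says where it lies on the way, which is another measure.

How high is the climb? The calculation gives a barrier that comes to 17.4 kcal/mol in electronic energy above the complex of the two partners at ωB97M-V/def2-TZVP//B3LYP-D3(BJ)/ma-def2-SVP (with p functions on hydrogen) in a conductor-like polarizable continuum model of acetonitrile. Beside it stands a barrier that comes to 12.1 kcal/mol in electronic energy above the complex of the two partners at B3LYP-D3(BJ)/ma-def2-SVP (with p functions on hydrogen) in a conductor-like polarizable continuum model of acetonitrile. The blind forecast of 18.0 kcal/mol for the barrier in electronic energy above the complex of the two partners at B3LYP-D3(BJ)/ma-def2-SVP (with p functions on hydrogen) in a conductor-like polarizable continuum model of acetonitrile turned out 5.9 kcal/mol too high.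

Do N3-C1 and C1-Br9 change together or one after the other? C1-Br9 is half changed at 37% of the stretch of the path in which the bonds change, while N3-C1 is half changed at 63% of that stretch. The blind forecast that N3-C1 would change before C1-Br9 along the path does not hold: along the path N3-C1 lags behind C1-Br9. As for the shape of the path, the forecast that the path would run in one stage holds: along the path the bonds change in one stage.

N3-C1 and C1-Br9 once more: 77% of the way along the stretch of the path in which the bonds change, the electronic energy at B3LYP-D3(BJ)/ma-def2-SVP (with p functions on hydrogen) in a conductor-like polarizable continuum model of acetonitrile lies 2.2 kcal/mol above the complex of the two partners; N3-C1 measures 1.90 Å (bond order 0.64), C1-Br9 measures 2.96 Å (0.08). The point at 77% of that stretch is not the path's end: its energy stands 24.4 kcal/mol above the minimum at the product end of the path. The step carries a -22.2 kcal/mol reaction energy in electronic energy between the minima at the two ends of the path at B3LYP-D3(BJ)/ma-def2-SVP (with p functions on hydrogen) in a conductor-like polarizable continuum model of acetonitrile.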